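Which groups sit on or next to the reacting atoms in `COC[C@H:5]([OH:3])[CH3:6]>>COC[CH:5]=[O:3].[CH4:6]`? C5 is the alcohol carbon of a secondary alcohol. It bears the hydroxyl oxygen O3, the methyl carbon C6, one hydrogen and a methylene group, and that methylene group carries a methoxy group. O3 carries H3. The steps of its class are taken from two public data sets and computed anew: those in which the same pattern of bonds between the same elements forms, breaks and changes in order.

Which bonds change between the named atoms? Two bonds break and one forms. O3-H3 breaks, and C5-C6 breaks. C6-H3 forms, a new bond between the hydroxyl hydrogen and the methyl carbon. C5-O3 rises to a double bond. In the same step, then, H3 passes from O3 to C6, and C6 parts from C5.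

Which atoms make up the reacting core? At the saddle point the reacting atoms form a ring of four atoms: C5, O3, H3 and C6. The methylene group, the methoxy group and the hydrogen on C5 stand outside that ring, and their own bonds are absent from the list of changes.

What is new in the products? One molecule has become two, and neither carries a formal charge, just as the reactant carries none. C5 is now the carbonyl carbon of an aldehyde, methoxyacetaldehyde, and bears the carbonyl oxygen O3, one hydrogen and the methylene group. The stereocentre drawn at C5 is gone. C6, with the former H3 as its fourth hydrogen, is now methane.

Geometries from B3LYP-D3(BJ)/def2-SVP; on them electronic energies in the gas phase, barriers from the minimum at the reactant end of the path.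

From M06-2X/def2-TZVP to ωB97M-V/def2-TZVP this step's barrier goes from 89.4 kcal/mol to 89.2 kcal/mol: by -0.2 kcal/mol. For that change the class's median is -0.3 kcal/mol over 194 steps computed alike; eight of ten lie between -1.2 kcal/mol and 0.0 kcal/mol; this step lies inside that span. A small median move, -0.3 kcal/mol: what counts on a next step of this class computed alike is the allowance, 0.9 kcal/mol around the barrier at M06-2X/def2-TZVP with the median added: it held in eight of ten or more of these steps. On this step itself 89.4 kcal/mol with the median added gives 89.1 kcal/mol, 0.1 kcal/mol from the 89.2 kcal/mol at ωB97M-V/def2-TZVP: within that allowance; without the median added the miss is 0.2 kcal/mol; this step is itself among the 194 steps counted.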